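Which groups sit on the reacting atoms of `C[C:3](=[CH2:6])[C:5](F)=[CH2:4].FC[CH:9]=[O:2]>>C[C:3]1=[C:5](F)[CH2:4][C@H:9](CF)[O:2][CH2:6]1`? C3 carries a methyl group and is double-bonded to the methylene end C6. C5 carries a fluorine atom and is double-bonded to the methylene end C4. C3 and C5 are joined to each other. C9 is the aldehyde carbon: it carries the fluoromethyl group and is double-bonded to O2.

As drawn, from left to right, this step is a hetero-Diels-Alder reaction of a diene with a heterodienophile.

What has to change? C4-C9 and C6-O2 form, so a six-membered ring closes. C3-C5 rises to a double bond, while C4-C5, C3-C6 and C9-O2 each drop to a single bond.

How high should the climb be? The forecaster reasoned that an aldehyde would be a poor dienophile. It thought the fluoromethyl group would lower the acceptor orbital of the carbonyl slightly. The forecaster judged that the methyl group and the fluorine would leave the diene of ordinary reactivity. And what should the step release? The forecaster reasoned that exchanging pi bonds for sigma bonds should release energy. It expected the strong carbonyl pi bond to give less driving force than an all-carbon partner.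

One convention comes before any figure: energies are given in electronic energy at ωB97M-V/def2-TZVP//B3LYP-D3(BJ)/def2-SVP in the gas phase and a barrier is counted from the separated molecules, unless something else is named. The transition state computed for this step is the exo one. The calculation finds a barrier of 23.1 kcal/mol in electronic energy above the separated molecules at ωB97M-V/def2-TZVP//B3LYP-D3(BJ)/def2-SVP in the gas phase. As to the climb, the blind forecast of 26.0 kcal/mol for the barrier in electronic energy above the separated molecules at ωB97M-V/def2-TZVP//B3LYP-D3(BJ)/def2-SVP in the gas phase turned out 2.9 kcal/mol too high.

But is a bare electronic figure the one to quote? Zero-point energy enters next, and the saddle point then stands at a barrier of 25.1 kcal/mol in electronic energy with zero-point energy above the separated molecules at ωB97M-V/def2-TZVP//B3LYP-D3(BJ)/def2-SVP in the gas phase. Enthalpy brings a barrier of 24.3 kcal/mol in enthalpy above the separated molecules at ωB97M-V/def2-TZVP//B3LYP-D3(BJ)/def2-SVP in the gas phase. Free energy, with every vibration still harmonic, brings a barrier of 37.7 kcal/mol in free energy (harmonic, 1 atm) above the separated molecules at ωB97M-V/def2-TZVP//B3LYP-D3(BJ)/def2-SVP in the gas phase.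

Can the softest vibrations be trusted as harmonic? The treatment of low modes after Grimme places each vibration's entropy between that of a harmonic oscillator and that of a free rotor, the closer to the rotor the softer the vibration, and it leaves zero-point energy and enthalpy harmonic. That treatment brings a barrier of 38.1 kcal/mol in free energy (low modes after Grimme, 1 atm) above the separated molecules at ωB97M-V/def2-TZVP//B3LYP-D3(BJ)/def2-SVP in the gas phase.

The standard state remains to be asked about. With harmonic vibrations, the change of state brings a barrier of 35.8 kcal/mol in free energy (harmonic, 1 M) above the separated molecules at ωB97M-V/def2-TZVP//B3LYP-D3(BJ)/def2-SVP in the gas phase. With the low modes after Grimme, it brings a barrier of 36.2 kcal/mol in free energy (low modes after Grimme, 1 M) above the separated molecules at ωB97M-V/def2-TZVP//B3LYP-D3(BJ)/def2-SVP in the gas phase.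

Where does the step lead? One count yields a -28.0 kcal/mol reaction energy in electronic energy between the minima at the two ends of the path at B3LYP-D3(BJ)/def2-SVP in the gas phase. A second count yields a -29.0 kcal/mol reaction energy in electronic energy between the minima at the two ends of the path at ωB97M-V/def2-TZVP//B3LYP-D3(BJ)/def2-SVP in the gas phase. A third count yields a -30.3 kcal/mol reaction energy in electronic energy between the separate, relaxed molecules of the two sides at ωB97M-V/def2-TZVP//B3LYP-D3(BJ)/def2-SVP in the gas phase. The blind forecast of -20.0 kcal/mol for the reaction energy in electronic energy between the separate, relaxed molecules of the two sides at ωB97M-V/def2-TZVP//B3LYP-D3(BJ)/def2-SVP in the gas phase turned out 10.3 kcal/mol too high.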